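`C/[CH:5]=[C:9](\O)C[N:4]=[C:7]=O`

A: Four atoms make up the ring in which the bonds change at the saddle point: C5, C7, N4 and C9. The reactant is `C/[CH:5]=[C:9](\O)C[N:4]=[C:7]=O`, an open chain with an alkene carrying a hydroxyl group on C9 and an isocyanate group at the other end.
B: And the product?
A: `C[C@H:5]1[C:7](=O)[N:4]2C[C@@:9]21O`. C5-C7 forms and C9-N4 forms. In the drawing C9-C5 drops to a single bond, and N4-C7 drops to a single bond as well. The carbonyl oxygen stays on C7.
B: N4 and C9 are already linked through a methylene group, so the new bond from N4 closes a three-membered ring beside the four-membered one. The product is bicyclic.
A: Yes, and the two rings share the bond between N4 and C9. The methyl group remains on C5, the hydroxyl group on C9.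
B: Where do the geometries come from?
A: The saddle point and the minima on both sides were optimised at B3LYP-D3(BJ)/def2-SVP; the other levels are single points on those geometries.
B: Then the open questions. How high is the climb? How does the number move from level to level? What does the product cost against the reactant?
A: The convention comes before any energy: barriers are counted from the minimum at the reactant end of the path; unless something else is named they are given in electronic energy, in the gas phase, at B3LYP-D3(BJ)/def2-SVP.
B: Barriers, then.
A: The calculation gives this result: on the geometries optimised at B3LYP-D3(BJ)/def2-SVP, the saddle point's and those of the minima on both sides, the barrier in electronic energy above the minimum at the reactant end of the path in the gas phase comes to 41.8 kcal/mol at B3LYP-D3(BJ)/def2-SVP, 43.7 kcal/mol at M06-2X/def2-TZVP and 40.0 kcal/mol at ωB97M-V/def2-TZVP.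
B: Now the two ends of the path.
A: At the geometry's own level the calculation gives a reaction energy of 36.0 kcal/mol in electronic energy between the minima at the two ends of the path at B3LYP-D3(BJ)/def2-SVP in the gas phase. Next comes a reaction energy of 30.1 kcal/mol in electronic energy between the minima at the two ends of the path at M06-2X/def2-TZVP//B3LYP-D3(BJ)/def2-SVP in the gas phase. The third level gives a reaction energy of 28.2 kcal/mol in electronic energy between the minima at the two ends of the path at ωB97M-V/def2-TZVP//B3LYP-D3(BJ)/def2-SVP in the gas phase.
B: And the shifts of the barrier against the geometry's own level, in the same order?
A: According to the calculation, going from B3LYP-D3(BJ)/def2-SVP to M06-2X/def2-TZVP//B3LYP-D3(BJ)/def2-SVP, in electronic energy in the gas phase, raises the barrier, counted from the minimum at the reactant end of the path, by 2.0 kcal/mol.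
B: The remaining one?
A: For that level, going from B3LYP-D3(BJ)/def2-SVP to ωB97M-V/def2-TZVP//B3LYP-D3(BJ)/def2-SVP, in electronic energy in the gas phase, lowers the barrier, counted from the minimum at the reactant end of the path, by 1.7 kcal/mol.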